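As drawn, the azide `C[Si](C)(C)[N:3]=[N+:1]=[N-:9]` carries a trimethylsilyl group on N3, with N1 in the middle and N9 at the open end. The alkyne `[CH:2]#[C:7]CC` has a hydrogen on C2 and an ethyl group on C7. Two bonds form, N3-C2 and N9-C7, and the reacting atoms make a ring of five atoms at the transition state. In the product `CCc1cn([Si](C)(C)C)nn1` the silyl group and the ethyl group stand on ring atoms that are not neighbours.

The forecaster reasoned that neither partner carries a group that would polarise it strongly. It thought that silicon on nitrogen might ease the addition slightly, and it expected a barrier of the kind that slow thermal additions of this sort would have. For the reaction energy the forecaster argued that two pi bonds would be traded for two sigma bonds to carbon within a stabilised ring, so that a large release of energy should result.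

A convention is needed at this point: unless something else is named, an energy here is an electronic energy at ωB97M-V/def2-TZVP on geometries from B3LYP-D3(BJ)/def2-SVP in the gas phase, and a barrier is counted from the separated molecules. In that convention the saddle point stands at a barrier of 22.6 kcal/mol in electronic energy above the separated molecules at ωB97M-V/def2-TZVP//B3LYP-D3(BJ)/def2-SVP in the gas phase. On the height of the climb, the blind forecast of 24.0 kcal/mol for the barrier in electronic energy above the separated molecules at ωB97M-V/def2-TZVP//B3LYP-D3(BJ)/def2-SVP in the gas phase lies 1.4 kcal/mol over the calculated value and counts as a hit. The product side is described by a reaction energy in electronic energy between the separate, relaxed molecules of the two sides at ωB97M-V/def2-TZVP//B3LYP-D3(BJ)/def2-SVP in the gas phase that comes to -66.9 kcal/mol. The blind forecast of -55.0 kcal/mol for the reaction energy in electronic energy between the separate, relaxed molecules of the two sides at ωB97M-V/def2-TZVP//B3LYP-D3(BJ)/def2-SVP in the gas phase lies 11.9 kcal/mol over the calculated value.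

The same saddle point can be quoted from another starting point. With the two molecules already associated, the calculation finds a barrier of 26.7 kcal/mol in electronic energy above the complex of the two partners at ωB97M-V/def2-TZVP//B3LYP-D3(BJ)/def2-SVP in the gas phase. For the geometry's own level, counted from the complex of the two partners the barrier in electronic energy at B3LYP-D3(BJ)/def2-SVP in the gas phase is 5.9 kcal/mol higher than counted from the separated molecules. One caution: in a basis of this size each partner borrows the other's basis functions once the two are close, which lowers the complex and the transition state by a few kcal/mol against the separated molecules (basis-set superposition).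

The remaining variable is the level applied to fixed geometries: keeping the structures of the saddle point and of the minima on both sides as B3LYP-D3(BJ)/def2-SVP gave them, the barrier in electronic energy above the separated molecules in the gas phase is 17.2 kcal/mol at B3LYP-D3(BJ)/def2-SVP, 21.6 kcal/mol at B3LYP/6-31G(d), 21.2 kcal/mol at ωB97X-D/def2-SVP and 22.6 kcal/mol at ωB97M-V/def2-TZVP. Expressed as shifts, set against B3LYP-D3(BJ)/def2-SVP, B3LYP/6-31G(d)//B3LYP-D3(BJ)/def2-SVP raises the barrier, counted from the separated molecules, by 4.4 kcal/mol, both in electronic energy in the gas phase. Likewise, set against B3LYP-D3(BJ)/def2-SVP, ωB97X-D/def2-SVP//B3LYP-D3(BJ)/def2-SVP raises the barrier, counted from the separated molecules, by 4.1 kcal/mol, both in electronic energy in the gas phase.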